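`Cl[C:3]1=[CH:7]C[CH:1]=[CH:8]1.C[CH:5]=[O:2]>>C[C@@H:5]1[C@@H:1]2C[C@@H:7]([C:3](Cl)=[CH:8]2)[O:2]1`

`Cl[C:3]1=[CH:7]C[CH:1]=[CH:8]1.FC(F)(F)[CH:5]=[O:2]>>FC(F)(F)[C@H:5]1[C@H:1]2C[C@H:7]([C:3](Cl)=[CH:8]2)[O:2]1`

One class holds both reactions shown: taken from left to right as drawn, either one is a hetero-Diels-Alder reaction of a diene with a heterodienophile.

Both the methyl member and the trifluoromethyl member start from the same partner on the left-hand side: a five-membered carbon ring with double bonds C3-C7 and C1-C8, chlorine on C3, and a methylene carbon between C7 and C1. The other molecule on the left is an aldehyde in each case, its carbonyl carbon labelled C5 and its oxygen O2. The right-hand side holds one bridged molecule. It has two bonds that the left-hand side lacks, the same in both members: C1-C5 forms and C7-O2 forms. These close a six-membered ring through C1, C5, O2, C7, C3 and C8, and the methylene carbon bridges C1 and C7 across it. No pair of bonded atoms comes fully apart. C3-C7 drops to a single bond, C1-C8 drops to a single bond, and C5-O2 drops to a single bond, while C8-C3 rises to a double bond. The one group that is changed is a methyl group in the methyl member and a trifluoromethyl group in the trifluoromethyl member. On both sides of each reaction it sits directly on C5, one of the atoms whose bonds change.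

Either member's reaction energy is a difference between the separate, relaxed molecules of the two sides: right-hand side less left-hand side; neither the kind of energy nor the level changes: each number is an electronic reaction energy at B3LYP-D3(BJ)/def2-SVP; reactants and products keep their gas-phase structures, and the solvent model is applied to these in a single-point calculation; reaction energies are ranked with their signs, the more negative being the lower, and not ranked at 1.0 kcal/mol or less apart.

For the reaction energy in the gas phase the calculation returns -8.9 kcal/mol for the methyl member and -19.1 kcal/mol for the trifluoromethyl member, so that the trifluoromethyl member lies 10.2 kcal/mol lower.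

In a conductor-like polarizable continuum model of toluene, -7.5 kcal/mol is computed as the reaction energy of the methyl member, -18.3 kcal/mol as that of the trifluoromethyl member; the two differ by 10.8 kcal/mol, with the trifluoromethyl member the lower.

Run the trifluoromethyl member's reaction forwards and the methyl member's backwards, on paper: the energy of that exchange is the trifluoromethyl member's reaction energy less the methyl member's.

As the medium changes, the methyl member's reaction energy shifts by +1.4 kcal/mol, the trifluoromethyl member's by +0.8 kcal/mol: the difference goes from -10.2 kcal/mol to -10.8 kcal/mol, a change of 0.6 kcal/mol.

For 479 pairs from 470 reactions of the class, a reaction energy shifts by 1.1 kcal/mol in the median, a difference by 0.3 kcal/mol (sizes only); eight in ten differences change by 0.7 kcal/mol at most; 337 pairs can be ranked in the gas phase, and in the conductor-like model of toluene the ranking is unchanged in 324, reversed in none and lost, as too close, in 13; this pair is part of that count.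

On a further pair from this class, estimate the difference in the conductor-like model of toluene by the one in the gas phase; eight times out of ten the two lie within 0.7 kcal/mol; of the 337 ranked pairs the ranking survives in 324; the 0.3 kcal/mol of a difference compares with 1.1 kcal/mol for a reaction energy on its own: at least double; the accuracy of the continuum model is not what these counts test.

For this pair the rule is off by 0.6 kcal/mol, a miss within the 0.7 kcal/mol that covers eight pairs in ten; the trifluoromethyl member stays the lower member, in the gas phase and in the conductor-like model of toluene.

How often such an estimate holds was counted on some computed cases of the class; for further cases it may hold less often.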